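Read off the drawing, the step is `C/[N:9]=[C:4](\C)[O:3][C:6](=O)c1cc(F)cc(F)c1>>C[N:9]([C:4](C)=[O:3])[C:6](=O)c1cc(F)cc(F)c1`. As drawn, from left to right, this step is a Mumm rearrangement.

The reactant is an open chain in which O3 bridges two carbon atoms, C4 and C6, through single bonds. C4 bears a methyl group and is joined to N9 by a double bond. N9 carries a methyl group as its one further substituent. C6 is a carbonyl carbon: besides O3, it bears a doubly bonded oxygen and a phenyl ring. That ring has two fluorine atoms, each meta to the ring carbon attached to C6, and hydrogen on its three remaining positions. N9 and C6 stand at the two ends of the four-atom chain N9, C4, O3, C6, and in the reactant they share no bond.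

Reactant and product hold the same atoms, and neither carries a formal charge. One bond forms and one breaks: N9-C6 forms and O3-C6 is lost. C6 thus exchanges O3 for N9 as its partner and keeps its carbonyl oxygen and its fluorinated phenyl ring. C4-O3 rises to a double bond, and C4-N9 drops to a single bond. The bonds to the two methyl groups, the carbon-fluorine bonds and the bonds of the phenyl ring stay as drawn.

The product is an imide. N9 now bears three single bonds, to its methyl group, to C4 and to C6, and O3 is the carbonyl oxygen of C4.

Barriers from the reactant at its lowest located minimum, in electronic energy, in the gas phase, on geometries optimised at B3LYP-D3(BJ)/def2-SVP. At B3LYP-D3(BJ)/def2-SVP this step's barrier is 20.6 kcal/mol, at B3LYP-D3(BJ)/def2-TZVP 20.5 kcal/mol: a move by -0.1 kcal/mol. Of its class 110 steps are computed alike: for them that move has a median of -0.1 kcal/mol, and eight of ten lie between -0.6 kcal/mol and +0.5 kcal/mol: this step lies inside that span. A small median move, -0.1 kcal/mol: what counts on a next step of this class computed alike is the allowance, 0.6 kcal/mol around the barrier at B3LYP-D3(BJ)/def2-SVP with the median added: it held in eight of ten or more of these steps. For this step the sum is 20.5 kcal/mol and the barrier at B3LYP-D3(BJ)/def2-TZVP 20.5 kcal/mol: 0.0 kcal/mol apart, within the allowance; taken as it is, the barrier at B3LYP-D3(BJ)/def2-SVP misses that at B3LYP-D3(BJ)/def2-TZVP by 0.1 kcal/mol; this step is itself among the 110 steps counted.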